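Which bonds change in the step `CS[C:4](=[S:5])[O:1][c:8]1ccc(-c2ccccc2Cl)cc1>>CS[C:4]([S:5][c:8]1ccc(-c2ccccc2Cl)cc1)=[O:1]`, and what is its barrier in two kinds of calculation, set among the steps of its class? C8-S5 has to be made and C8-O1 has to be broken. As drawn, from left to right, this step is a 1,3 shift of an aryl group from oxygen to sulfur in O-aryl thiono compounds. The reactant `CS[C:4](=[S:5])[O:1][c:8]1ccc(-c2ccccc2Cl)cc1` is a dithiocarbonate ester with its central carbon C4 bonded to three heteroatoms: S5 by a double bond, O1 by a single bond, and the sulfur of a methylthio group by a single bond. O1 is also bonded to C8, a carbon of a benzene ring. The carbon para to C8 carries a second benzene ring, and that ring has a chlorine on a carbon ortho to the link between the two rings. Both ring carbons next to C8 bear hydrogen, so neither ortho position of the first ring has a substituent. O1 and S5 are both bonded to C4, so the bond that is lost and the bond that forms lie on two atoms sharing one carbon. O1-C4 rises to a double bond, and C4-S5 drops to a single bond. In the product `CS[C:4](=[O:1])[S:5][c:8]1ccc(-c2ccccc2Cl)cc1`, O1 is a carbonyl oxygen with C4 as its one partner, and S5 links C4 to the ring carbon C8. Both barriers are electronic energies in the gas phase, counted from the reactant at its lowest located minimum, on geometries from B3LYP-D3(BJ)/def2-SVP. At B3LYP-D3(BJ)/def2-SVP this step's barrier is 40.1 kcal/mol, at B3LYP-D3(BJ)/def2-TZVP 37.8 kcal/mol: a move by -2.3 kcal/mol. The median move among 253 steps of its class computed alike is -2.3 kcal/mol; the middle eight tenths reach from -2.5 kcal/mol to -1.9 kcal/mol: this step lies inside that span. The B3LYP-D3(BJ)/def2-TZVP barrier of a next step computed alike is estimated from its B3LYP-D3(BJ)/def2-SVP barrier by adding the class's median, and 0.4 kcal/mol is the allowance: the sum lay that near in eight of ten or more of the steps counted. This step's own barriers, 40.1 kcal/mol at B3LYP-D3(BJ)/def2-SVP and 37.8 kcal/mol at B3LYP-D3(BJ)/def2-TZVP, differ by 2.3 kcal/mol; the median puts the sum at 37.8 kcal/mol, a distance of 0.0 kcal/mol: within the allowance. This step is one of the 253 steps counted.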